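Which bonds have to be made and broken, between which named atoms, in the step `C/[CH:2]=[N:1]/[C:5](C)(C)[CH:8](C)C>>C[C-:2]=[N+:1]=[C:5](C)C.C[CH2:8]C`? Its class: steps of two public data sets, computed anew, in which bonds between the same elements form, break and change their order in the same pattern.

C8-H2 forms. C2-H2 breaks, and C5-C8 breaks as well. C5-N1, drawn as a single bond in the reactant, rises to a double bond. The double bond between C2 and N1 is drawn on both sides of the arrow.

What does the one reactant hold at these atoms? It is the imine `C/[CH:2]=[N:1]/[C:5](C)(C)[CH:8](C)C`. C2 carries a methyl group and the hydrogen H2, and a double bond joins it to N1. N1 carries no hydrogen; its single bond runs to C5. C5 bears two methyl groups and C8, and has no hydrogen of its own. C8 bears two methyl groups and one hydrogen, which carries no label. From C2 to C8 the drawn chain runs over N1 and C5, three bonds long, and H2 stands at one end of that chain while its new partner C8 stands at the other.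

What comes out of the step? Two molecules, `C[C-:2]=[N+:1]=[C:5](C)C` and `C[CH2:8]C`. The second is propane, in which C8 now bears the former H2 as its second hydrogen beside its two methyl groups. The first has the chain C2, N1, C5 with double bonds on both sides of N1. N1 bears a formal positive charge and C2 a formal negative charge; C2 keeps its methyl group and has no hydrogen left, and C5 holds its two methyl groups.

Geometries from B3LYP-D3(BJ)/def2-SVP; on them electronic energies in the gas phase, barriers from the minimum at the reactant end of the path. This step's barrier reads 68.9 kcal/mol at B3LYP/def2-SVP and 70.2 kcal/mol at B3LYP-D3(BJ)/def2-SVP, a move by +1.3 kcal/mol. The class's own record, 48 steps computed alike: a median move of -0.2 kcal/mol, eight of ten from -0.7 kcal/mol to +0.2 kcal/mol: this step lies over the upper end of that span. A small median move, -0.2 kcal/mol: what counts on a next step of this class computed alike is the allowance, 0.5 kcal/mol around the barrier at B3LYP/def2-SVP with the median added: it held in eight of ten or more of these steps. For this step the sum is 68.7 kcal/mol and the barrier at B3LYP-D3(BJ)/def2-SVP 70.2 kcal/mol: 1.5 kcal/mol apart, outside the allowance; with nothing added the two barriers lie 1.3 kcal/mol apart; this step is one of the 48 steps counted. B3LYP-D3(BJ)/def2-SVP puts this step's barrier too low: on the same geometries ωB97M-V/def2-TZVP gives 79.3 kcal/mol.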